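What does this step do to its atoms, and what margin do I keep for a further step of the same class?

Start with the drawing: `C[S@@:5]([CH2:9][CH3:3])=[N:2]S(=O)(=O)C(F)(F)F>>[CH2:3]=[CH2:9].C[S:5][NH:2]S(=O)(=O)C(F)(F)F`. The reactant, `[CH3:3][CH2:9][S@:5](C)=[N:2]S(=O)(=O)C(F)(F)F`, has S5 at its centre: S5 carries a methyl group, an ethyl group bound through C9, and a double bond to N2. N2 carries the trifluoromethylsulfonyl group. The end carbon of the ethyl group, C3, bears three hydrogens, H3 among them, and C9 bears two.

As drawn, from left to right, this step is a syn elimination of a sulfilimine over five centres, the nitrogen taking the beta hydrogen, giving an alkene and a sulfenamide.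

The product side holds two molecules. One is ethene, `[CH2:3]=[CH2:9]`, made up of C3 and C9 with two hydrogens on each. The other is the sulfenamide `C[S:5][NH:2]S(=O)(=O)C(F)(F)F`, in which S5 has its methyl group and a single bond to N2, and N2 bears the former H3 beside the sulfonyl group. One bond is new, H3-N2, and two bonds are gone, H3-C3 and C9-S5. H3 passes from C3 to N2. C3-C9, single on the left, rises to a double bond. S5 is drawn with a defined configuration on the left, and the right side shows no stereocentre.

The energies are electronic, in the gas phase; the two levels differ in how the energy is computed, not in the structures: the geometries are those of B3LYP-D3(BJ)/def2-SVP; by reaction energy is meant the difference between the separate, relaxed molecules of the two sides.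

From B3LYP-D3(BJ)/def2-SVP to B3LYP-D3(BJ)/def2-TZVP this step's reaction energy goes from 5.2 kcal/mol to 9.9 kcal/mol: the reaction energy shifts by +4.7 kcal/mol.

For this class (39 counted steps), the median shift is +3.2 kcal/mol, with eight of ten between +2.1 kcal/mol and +4.9 kcal/mol; among those counted, this step lies inside that span.

For a further step of this class, add 3.2 kcal/mol to its reaction energy at B3LYP-D3(BJ)/def2-SVP to estimate the one at B3LYP-D3(BJ)/def2-TZVP, allowing 1.7 kcal/mol (how far that span reaches from its median); the margin tells how well the one level can stand in for the other in this class, not how accurate either is.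

On this step: 5.2 kcal/mol plus 3.2 kcal/mol gives 8.4 kcal/mol, where B3LYP-D3(BJ)/def2-TZVP gives 9.9 kcal/mol, 1.5 kcal/mol away, inside the margin.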